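What did the forecaster have in hand, and what was missing? It had two drawn molecules, the product, the list of bonds that change, and the method to be used. It had no energy, no distance and no bond order. To fix names: partner A is `[CH2:5]=[CH:8][C:2](=[CH2:6])CCC`, which bears C2, C5, C6 and C8, and partner B is `N#C/[CH:4]=[CH:9]/Cl`, which bears C4 and C9. The whole change reads `CCC[C:2]([CH:8]=[CH2:5])=[CH2:6].N#C/[CH:4]=[CH:9]/Cl>>CCC[C:2]1=[CH:8][CH2:5][C@H:9](Cl)[C@@H:4](C#N)[CH2:6]1`. In partner A the propyl group stands on C2, and C5 and C6 are the two methylene ends. In partner B the cyano group stands on C4 and the chlorine on C9. C5-C9 forms and C6-C4 forms, so a six-membered carbon ring closes. C8-C2 rises to a double bond, while C5-C8, C2-C6 and C9-C4 each drop to a single bond.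

How did the forecaster get from there to its guesses? The forecaster reasoned that the propyl group would push up the occupied frontier orbital of the four-carbon partner, and that the cyano group would pull down the empty frontier orbital of the other. The forecaster judged the chlorine to be a mild modifier only. With a single such group on that partner, the barrier was expected to lie below that of a plain alkene but above that of a doubly equipped one. The forecaster reasoned that bringing two molecules into one would add a cost in entropy to the free energy. On the lengths, the forecaster mistook C4 for the electron-poor end, which is really C9, the carbon β to the cyano group, and assumed that C6 would carry the larger orbital weight. C6-C4 should therefore be the shorter of the two new contacts, and C5-C9 should be the longer. Both new bonds were expected to be still long at the saddle point, and the forecaster concluded that the transition state would be early.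

What has to be known before anything else? The geometry of the saddle point, where the reacting atoms form a ring of six atoms in the endo arrangement, and the path has a single stage. The optimised structure has a C5-C9 distance of 2.20 Å at the transition state. On this contact, the forecast of 2.38 Å for C5-C9 came out 0.18 Å too long. The other contact appears with a C6-C4 distance of 2.30 Å. The forecast of 2.20 Å for C6-C4 came out 0.10 Å too short, which counts as a hit. However, the guess that C6-C4 would be the shorter of the two contacts did not hold. For scale, the ring once closed shows a C5-C9 distance of 1.54 Å at the product end of the path and a C6-C4 distance of 1.55 Å.

A distance alone does not tell how much bonding is there, so a measure is needed: bond orders are Wiberg bond orders in the IAO basis and charges are IAO charges, at B3LYP-D3(BJ)/def2-SVP. By that measure, C5-C9 stands at 38% of its change in bond order at the transition state, and C6-C4 stands at 32% of its change in bond order. On average the two forming bonds stand at 35% of their change in bond order. As to where the saddle point lies along the way, the blind forecast that the transition state would be early holds: the transition state is early.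

Which way does charge move between the two molecules? In the calculation, partner A has given up 0.14 e of charge at the transition state. The orbital energies can be set beside this: the gap from the HOMO of partner B to the LUMO of partner A at B3LYP-D3(BJ)/def2-SVP, 7.0 eV, is larger than the gap from the HOMO of partner A to the LUMO of partner B at B3LYP-D3(BJ)/def2-SVP, 4.4 eV.

How high is the climb? A convention comes before any figure: unless something else is named, an energy here is a free energy (low modes after Grimme, 1 atm) at ωB97M-V/def2-TZVP on geometries from B3LYP-D3(BJ)/def2-SVP in the gas phase, and a barrier is counted from the separated molecules. What does it take to bend each molecule into shape, and what comes back from their contact? Here the 19.1 kcal/mol of electronic energy to distort partner A, the 12.1 kcal/mol of electronic energy to distort partner B and the electronic interaction energy of -18.4 kcal/mol between them add up to the barrier of 12.8 kcal/mol in electronic energy above the separated molecules at B3LYP-D3(BJ)/def2-SVP in the gas phase. Does a surrounding medium matter to that figure? For one test, going from the gas phase to the SMD (solvation model based on density) continuum model of acetonitrile at B3LYP-D3(BJ)/def2-SVP, in electronic energy, moves the barrier, counted from the separated molecules, by 0.3 kcal/mol, which counts as about the same. What lies on the far side? The computed result is a -31.5 kcal/mol reaction energy in free energy (low modes after Grimme, 1 atm) between the separate, relaxed molecules of the two sides at ωB97M-V/def2-TZVP//B3LYP-D3(BJ)/def2-SVP in the gas phase. How much does the free-energy barrier depend on the method chosen? With the saddle point and the minima on both sides kept as optimised at B3LYP-D3(BJ)/def2-SVP, the barrier in free energy (low modes after Grimme, 1 atm) above the separated molecules in the gas phase comes to 27.6 kcal/mol at B3LYP-D3(BJ)/def2-SVP, 30.9 kcal/mol at B3LYP-D3(BJ)/def2-TZVP, 30.1 kcal/mol at M06-2X/6-31G(d), 33.3 kcal/mol at M06-2X/def2-TZVP and 33.8 kcal/mol at ωB97M-V/def2-TZVP. Against the final value of that series, the blind forecast of 25.5 kcal/mol for the barrier in free energy (low modes after Grimme, 1 atm) above the separated molecules at ωB97M-V/def2-TZVP//B3LYP-D3(BJ)/def2-SVP in the gas phase came out 8.3 kcal/mol too low.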